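Let us put the two partners on the board: `FC(F)[CH2:5][OH:3].C1CC[C:4](=[O:7])C1>>FC(F)[CH:5]=[O:3].C1CC[CH:4]([OH:7])C1`. On the left, C5 carries the hydroxyl group O3-H3, the hydrogen H5 and a difluoromethyl group. In the other partner, C4 sits in a five-membered ring and carries O7 as its carbonyl oxygen. As drawn, from left to right, this step is an uncatalysed transfer of two hydrogens from an alcohol to a carbonyl group. As drawn, H5-C5 and O3-H3 break, while H5-C4 and H3-O7 form. C5-O3 gains double-bond character and C4-O7 drops to a single bond. So H5 has to travel from C5 to C4, and H3 from O3 to O7.

From the structures the forecaster reasoned that the difluoromethyl group would make the departure of H5 harder. It reasoned that the same group would also destabilise the aldehyde, so the step should run uphill. The forecaster argued that the lack of any metal or acid to hold the oxygens in place should push the barrier up, and that the electron-poor carbinol carbon should push it up further. The forecaster thought that moving H3 between two oxygens should be the cheaper motion, so O3-H3 should change earlier than H5-C5. It reasoned that an uphill step should have a late transition state, with H5 advanced toward C4 and the carbon-oxygen bond of the alcohol shortened. The forecaster concluded that this staggering of proton and hydride would divide the single pass over the barrier into two stages, proton then hydride.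

Now we fix our ground on the board: the level is B3LYP-D3(BJ)/def2-SVP in the gas phase and the energies are given in electronic energy, unless something else is named; a barrier is counted from the complex of the two partners. One convention joins it: the bond orders are of Wiberg's kind, in the IAO basis. We put our eye on H3 and H5 on the climb: 26% into the stretch of the path in which the bonds change, the electronic energy at B3LYP-D3(BJ)/def2-SVP in the gas phase stands at 30.9 kcal/mol above the complex of the two partners; H5-C4 is 1.55 Å long (bond order 0.19), H3-O7 is 1.35 Å long (0.26), H5-C5 is 1.16 Å long (0.74), O3-H3 is 1.05 Å long (0.61).

Where does the transition state lie? The transition state lies at 36% of the stretch of the path in which the bonds change. We write up a barrier of 39.7 kcal/mol in electronic energy above the complex of the two partners at B3LYP-D3(BJ)/def2-SVP in the gas phase. Right beside it goes a barrier of 45.3 kcal/mol in electronic energy above the complex of the two partners at ωB97M-V/def2-TZVP//B3LYP-D3(BJ)/def2-SVP in the gas phase. For the height, the blind forecast of 43.0 kcal/mol for the barrier in electronic energy above the complex of the two partners at B3LYP-D3(BJ)/def2-SVP in the gas phase came out 3.3 kcal/mol too high. The blind forecast that the transition state would be late does not hold: judged by how far the bond changes have come, the transition state is central.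

Do the two new bonds, to H3 and to H5, change in concert or one after the other? Along the path H3-O7 and H5-C4 change together. On the sequence: the blind forecast that O3-H3 would change before H5-C5 along the path has the numbers leaning in its favour: the bond orders on the climb put O3-H3 ahead, though the lead is not wide enough on every measure for a firm call. The forecast that the path would run in two stages does not hold: the path runs in one stage.

Now we look again at the former H5 on C4 and the former H3 on O7: 73% into the stretch of the path in which the bonds change, the electronic energy at B3LYP-D3(BJ)/def2-SVP in the gas phase stands at 30.4 kcal/mol above the complex of the two partners; H5-C4 is 1.12 Å long (bond order 0.82), H3-O7 is 0.98 Å long (0.78), H5-C5 is 1.73 Å long (0.11), O3-H3 is 1.71 Å long (0.09). The point at 73% of that stretch is not the path's end: its energy stands 6.7 kcal/mol above the minimum at the product end of the path. The calculation gives a reaction energy of 23.7 kcal/mol in electronic energy between the minima at the two ends of the path at B3LYP-D3(BJ)/def2-SVP in the gas phase.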